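A: Groups first, in the reaction as drawn: `c1c(NC(=O)N(C[CH:3]=[CH2:7])c2[c:9]cccc2N(C)C)ccnc1>>CN(c1c2[c:9]([CH2:7][CH:3]CN2C(Nc2ccncc2)=O)ccc1)C` C9 is a ring carbon carrying the radical, and the ring carbon next to it bears a nitrogen. That nitrogen carries the allyl group, with C3 and C7 as its alkene carbons, and also a urea group ending in a pyridine ring. The dimethylamino group stands on the following ring carbon.

B: Which bonds change?

A: C7-C9 forms, and C7-C3 turns into a single bond.

A: In kind, the step is a six-membered ring closure by an aryl radical on an allyl group.

B: What would one predict from the structures alone?

A: The forecaster reasoned that the aryl radical was very reactive. It expected a strongly exothermic step with an early transition state and a long forming bond. The forecaster reasoned that additions to terminal alkenes had only small intrinsic barriers. It thought that bending the three-atom tether would add a cost. The forecaster expected some rotation at the twisted nitrogen to add a little more. It also expected the ring constraint to shorten the forming bond slightly.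

B: What does the transition state look like?

A: The optimised structure shows C7-C9 at 2.32 Å in the transition state, beside a C7-C3 distance of 1.35 Å at the saddle point. For comparison, the alkene bond has C7-C3 of length 1.32 Å in the path's first minimum. Set beside that stand a C7-C9 distance of 1.51 Å at the product end and a C7-C3 distance of 1.49 Å in the path's last minimum. On the forming bond, the blind forecast of 2.32 Å for C7-C9 in the transition state came out right to the printed digit.

B: How large is the barrier?

A: Counting starts at the minimum at the start of the path, in gas-phase electronic energy. The energies and geometries come from OrbMol v2, a neural network potential. The climb comes out as a barrier of 4.6 kcal/mol. The blind forecast of 7.0 kcal/mol for the barrier proved 2.4 kcal/mol too high. The path was followed from one starting conformer.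

B: And the overall energy of the step?

A: The closure comes with a -39.5 kcal/mol reaction energy from the first minimum to the last. The potential aims to copy ωB97M-V in def2-TZVPD.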